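`C1CC1[C@@H:6]([CH2:7][CH:4]=[CH2:5])[CH:3]=[CH2:8]`

Six carbon atoms, C8, C3, C6, C7, C4 and C5, make up the ring in which every bond of this step changes; at the saddle point this ring of six reacting atoms has the chair shape. The reactant `C1CC1[C@@H:6]([CH2:7][CH:4]=[CH2:5])[CH:3]=[CH2:8]` carries on C6 three groups: a cyclopropyl ring, a vinyl group made of C3 and C8, and an allyl group made of C7, C4 and C5. The two terminal methylene carbons, C5 and C8, are unbonded in the reactant. In the product `C1CC1/[CH:6]=[CH:3]\[CH2:8][CH2:5][CH:4]=[CH2:7]` they are joined. C5-C8 forms, and C7-C6 breaks. C6-C3 rises to a double bond and C3-C8 drops to a single bond. On the other side of the ring, C4-C7 rises to a double bond and C5-C4 drops to a single bond. The cyclopropyl ring keeps its three carbon atoms and stays attached to C6, which turns from a stereocentre into one end of the new double bond. The whole change reads `C1CC1[C@@H:6]([CH2:7][CH:4]=[CH2:5])[CH:3]=[CH2:8]>>C1CC1/[CH:6]=[CH:3]\[CH2:8][CH2:5][CH:4]=[CH2:7]`.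

How high is the saddle point above the reactant, and how does that height move when the level of theory is changed? The saddle point and the minima on both sides were optimised at B3LYP-D3(BJ)/def2-SVP, and every other level is a single point on those geometries. A convention comes before any energy: what follows is electronic energy at B3LYP-D3(BJ)/def2-SVP in the gas phase wherever nothing else is named, with each barrier counted from the reactant at its lowest located minimum. For the geometry's own level the calculation gives a barrier of 32.1 kcal/mol in electronic energy above the reactant at its lowest located minimum at B3LYP-D3(BJ)/def2-SVP in the gas phase. The two sides of the equation are linked by a reaction energy in electronic energy between the separate, relaxed molecules of the two sides at B3LYP-D3(BJ)/def2-SVP in the gas phase that comes to -2.6 kcal/mol.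

What do the three other levels give? The calculation yields a barrier of 35.9 kcal/mol in electronic energy above the reactant at its lowest located minimum at M06-2X/6-311+G(d,p)//B3LYP-D3(BJ)/def2-SVP in the gas phase. As for the shift, in electronic energy in the gas phase, the change from B3LYP-D3(BJ)/def2-SVP to M06-2X/6-311+G(d,p)//B3LYP-D3(BJ)/def2-SVP raises the barrier, counted from the reactant at its lowest located minimum, by 3.8 kcal/mol. Beside it stands a reaction energy in electronic energy between the separate, relaxed molecules of the two sides at M06-2X/6-311+G(d,p)//B3LYP-D3(BJ)/def2-SVP in the gas phase that comes to -1.6 kcal/mol. Next, the calculation gives a barrier of 33.4 kcal/mol in electronic energy above the reactant at its lowest located minimum at PBE0-D3(BJ)/def2-TZVP//B3LYP-D3(BJ)/def2-SVP in the gas phase. Here in electronic energy in the gas phase, the change from B3LYP-D3(BJ)/def2-SVP to PBE0-D3(BJ)/def2-TZVP//B3LYP-D3(BJ)/def2-SVP raises the barrier, counted from the reactant at its lowest located minimum, by 1.3 kcal/mol. The two sides are then linked by a reaction energy in electronic energy between the separate, relaxed molecules of the two sides at PBE0-D3(BJ)/def2-TZVP//B3LYP-D3(BJ)/def2-SVP in the gas phase that comes to -2.5 kcal/mol. For the remaining level the calculation gives a barrier of 38.8 kcal/mol in electronic energy above the reactant at its lowest located minimum at ωB97X-D/6-311+G(d,p)//B3LYP-D3(BJ)/def2-SVP in the gas phase. With it comes a reaction energy in electronic energy between the separate, relaxed molecules of the two sides at ωB97X-D/6-311+G(d,p)//B3LYP-D3(BJ)/def2-SVP in the gas phase that comes to -1.7 kcal/mol. As for the shift, in electronic energy in the gas phase, the change from B3LYP-D3(BJ)/def2-SVP to ωB97X-D/6-311+G(d,p)//B3LYP-D3(BJ)/def2-SVP raises the barrier, counted from the reactant at its lowest located minimum, by 6.7 kcal/mol.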